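We start with the bonds, and we write the step out in full: `c1coc(-c2cnc[c:6]([N:7]=[N+:1]=[N-:3])[n:8]2)c1>>c1coc(-c2cnc[c:6]3[n:7][n:1][n:3][n:8]23)c1`. One bond has to be made, N8-N3, and it joins the end atom of the azide chain to a nitrogen of the ring. No bond has to be broken: N7 stays on C6, and N1 stays between N7 and N3. Walking from N8 through C6, N7 and N1 brings us to N3, and the new bond closes that walk into a ring. Let us look at what else changes in the drawing. C6-N7, drawn single in the azide, gains double-bond character. N1-N3, drawn double in the azide, ends as a ring bond. The formal plus on N1 and the formal minus on N3 are gone from the drawn product. That product carries a new five-membered ring fused to the old six-membered one, and the furan ring rides along untouched.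

The step drawn here, read from left to right, is an azide-tetrazole ring closure.

Two questions go on the board. How high is the saddle point between these two structures? And how far does that number differ from one level to the next? We take the saddle point and the minima on both sides as optimised at B3LYP-D3(BJ)/def2-SVP, and every other level here is a single point on those geometries. The level is B3LYP-D3(BJ)/def2-SVP in the gas phase, the energies are given in electronic energy and a barrier is counted from the reactant at its lowest located minimum, unless something else is named.

The climb from the azide to the saddle point comes out as a barrier of 21.0 kcal/mol in electronic energy above the reactant at its lowest located minimum at B3LYP-D3(BJ)/def2-SVP in the gas phase. For the whole step, the calculation gives a reaction energy of 2.3 kcal/mol in electronic energy between the reactant and the product, each at its lowest located minimum at B3LYP-D3(BJ)/def2-SVP in the gas phase.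

Now we stay in the same family of basis sets and turn to B3LYP-D3(BJ)/def2-TZVP. This single point on the azide, the saddle point and the product gives a barrier of 20.7 kcal/mol in electronic energy above the reactant at its lowest located minimum at B3LYP-D3(BJ)/def2-TZVP//B3LYP-D3(BJ)/def2-SVP in the gas phase. Across the whole step we now read a reaction energy of 2.5 kcal/mol in electronic energy between the reactant and the product, each at its lowest located minimum at B3LYP-D3(BJ)/def2-TZVP//B3LYP-D3(BJ)/def2-SVP in the gas phase. How large is the shift for the saddle point? In electronic energy in the gas phase, the change from B3LYP-D3(BJ)/def2-SVP to B3LYP-D3(BJ)/def2-TZVP//B3LYP-D3(BJ)/def2-SVP moves the barrier, counted from the reactant at its lowest located minimum, by 0.3 kcal/mol: the two values count as about the same.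

Our remaining single point is B3LYP-D3(BJ)/6-31G(d). The climb to the saddle point here comes out as a barrier of 17.9 kcal/mol in electronic energy above the reactant at its lowest located minimum at B3LYP-D3(BJ)/6-31G(d)//B3LYP-D3(BJ)/def2-SVP in the gas phase. For the whole step we write down a reaction energy of -1.3 kcal/mol in electronic energy between the reactant and the product, each at its lowest located minimum at B3LYP-D3(BJ)/6-31G(d)//B3LYP-D3(BJ)/def2-SVP in the gas phase. And the shift for the saddle point? In electronic energy in the gas phase, the change from B3LYP-D3(BJ)/def2-SVP to B3LYP-D3(BJ)/6-31G(d)//B3LYP-D3(BJ)/def2-SVP lowers the barrier, counted from the reactant at its lowest located minimum, by 3.1 kcal/mol. Outside that comparison, for steps of this kind the more reliable ωB97M-V/def2-TZVP puts the reaction energy about 6 kcal/mol lower than B3LYP-D3(BJ)/def2-TZVP does, which would make it about -4 kcal/mol for this step. In electronic energy the step is therefore downhill, not uphill.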